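Read the groups on the reacting atoms straight off the drawing: `C=[C:1](C)[C:9](=O)[O:3][C:5](=O)O>>C=[C:1](C)[C:5](=O)O.O=[C:9]=[O:3]`. The class of this step gathers steps that start from one molecule, drawn from two public data sets and recomputed alike, in each of which, as here, a carbon-carbon bond forms, a carbon-carbon bond breaks, a carbon-oxygen bond breaks and a carbon-oxygen single bond becomes a double bond. The class takes in which changing bonds share an atom and leaves out all else in a structure; in size the members go up to 10 non-hydrogen atoms.

C1 is an alkene carbon with a methyl group and a methylene end, and it is bonded to C9, a carbonyl carbon. C9 is tied through the bridging oxygen O3 to C5, a second carbonyl carbon, and C5 also bears a hydroxyl group. What kind of molecule is that? An anhydride of two acids: methacrylic acid on one side, carbonic acid on the other.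

Which bonds change? C9-C1 breaks and C5-C1 forms, so the alkene carbon passes from one carbonyl carbon to the other. C5-O3 breaks in the same step, and C9-O3 rises to a double bond. At the saddle point C1, C9, O3 and C5 make up a ring of four atoms. What comes out? Two molecules: `C=[C:1](C)[C:5](=O)O`, methacrylic acid, in which C1 now bears C5 with its carbonyl oxygen and hydroxyl group, and `O=[C:9]=[O:3]`, carbon dioxide, built from C9, O3 and the carbonyl oxygen of C9.

Geometries from B3LYP-D3(BJ)/def2-SVP; on them electronic energies in the gas phase, barriers from the minimum at the reactant end of the path. This step's barrier is 66.4 kcal/mol at B3LYP-D3(BJ)/def2-SVP and 70.6 kcal/mol at ωB97M-V/def2-TZVP: it moves by +4.2 kcal/mol. In its class, 107 steps computed alike, the same change comes to +3.0 kcal/mol in the median and to between +0.7 kcal/mol and +5.0 kcal/mol in eight of ten: this step lies inside that span. With the median of the class added, the barrier at B3LYP-D3(BJ)/def2-SVP met the one at ωB97M-V/def2-TZVP within 2.3 kcal/mol in eight of ten or more of the counted steps; the same sum and allowance serve for a next step computed alike. This step's own barriers, 66.4 kcal/mol at B3LYP-D3(BJ)/def2-SVP and 70.6 kcal/mol at ωB97M-V/def2-TZVP, differ by 4.2 kcal/mol; once the median is added the distance is 1.2 kcal/mol (the sum: 69.4 kcal/mol): within the allowance. This step is one of the 107 steps counted.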